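Start with the drawing, `CCC(=O)[C@:4]1(C)[CH:2]=[CH:6][CH2:5]1>>CCC(=O)/[C:4](C)=[CH:2]\[CH:6]=[CH2:5]`: C4 carries a methyl group and a ketone side chain, with the carbonyl carbon joined straight to it, and C4 bears no hydrogen. The step drawn here, read from left to right, is an electrocyclic ring opening of a cyclobutene.

The starting material is a cyclobutene with that ketone on it. Its ring holds four carbons, running C4, C2, C6, C5 and back to C4. C2 and C6 are the two alkene carbons, and each bears one hydrogen. C5 is a plain methylene, bonded to C6 and to C4. All the substitution sits on C4: two of its bonds stay in the ring, to C2 and C5, and the other two go to the methyl group and the carbonyl carbon. That gives C4 four different partners, and the drawing marks it as a stereocentre. The carbonyl group and the ethyl group beyond it look the same on both sides of the arrow.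

Four bonds change, and all of them lie in the ring. C4-C5 breaks, and it is the only bond lost outright. C4-C2 rises to a double bond and C6-C5 rises to a double bond, while C2-C6 drops to a single bond.

The product, `[CH2:5]=[CH:6]/[CH:2]=[C:4](/C)C(=O)CC`, is an open-chain diene. C4 now bears the methyl group and the ketone on its new double bond to C2, and C5 is a terminal methylene on C6. As drawn, the ketone group and C6 stand on the same side of the C4-C2 double bond, with the methyl group opposite.

Counted from the reactant at its lowest located minimum: electronic energies, gas phase, geometries from B3LYP-D3(BJ)/def2-SVP throughout. This step's barrier is 27.1 kcal/mol at B3LYP-D3(BJ)/def2-SVP and 24.6 kcal/mol at B3LYP-D3(BJ)/def2-TZVP: it moves by -2.5 kcal/mol. Eight of ten of the 208 steps of its class computed alike show a move between -2.4 kcal/mol and -1.6 kcal/mol, with a median of -2.1 kcal/mol: this step lies under the lower end of that span. Add the class's median to a barrier at B3LYP-D3(BJ)/def2-SVP: in eight of ten or more of these steps the sum lay within 0.5 kcal/mol of the barrier at B3LYP-D3(BJ)/def2-TZVP; on a next step of the class allow for as much. Held against this step: the sum, 25.0 kcal/mol, lies 0.4 kcal/mol from the barrier at B3LYP-D3(BJ)/def2-TZVP, 24.6 kcal/mol: inside the allowance.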